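In `O=c1o[cH:8][cH:5][cH:9][cH:2]1.C[C:4](C)=[CH:3]C=O>>C[C:4]1(C)[C@H:8]2OC(=O)[C@H:2]([CH:9]=[CH:5]2)[C@@H:3]1C=O` two bonds have to be made, C2-C3 and C8-C4, and none is drawn as breaking. The step drawn here, read from left to right, is a Diels-Alder reaction of a 2-pyrone with an alkene. What else has to change? In the drawing, C3-C4 drops to a single bond, C2-C9 and C5-C8 each drop to a single bond, and C9-C5 rises to a double bond. C3 carries the aldehyde group and C4 the two methyl groups. C8 is the ring carbon bound to the ring oxygen, and C2 is bound to the ring's carbonyl carbon. That oxygen and that carbonyl carbon stay bonded to each other and end up as a bridge between C8 and C2.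

So what has to be known? How high is the saddle point that joins these structures? From which zero is that height counted? And how much of the number belongs to the method that produced it?

One convention has to stand before any height: read every energy as electronic energy at ωB97M-V/def2-TZVP on geometries from B3LYP-D3(BJ)/def2-SVP in the gas phase unless the sentence names something else, and every barrier as measured from the separated molecules. For the step as drawn, the calculation gives a barrier in electronic energy above the separated molecules at ωB97M-V/def2-TZVP//B3LYP-D3(BJ)/def2-SVP in the gas phase that comes to 20.2 kcal/mol. Yet the two partners also form a complex at the reactant end of the path, and a sceptic asks what the count looks like from there. The same saddle point carries a barrier in electronic energy above the complex of the two partners at ωB97M-V/def2-TZVP//B3LYP-D3(BJ)/def2-SVP in the gas phase that comes to 27.8 kcal/mol. How far apart do the two zeros lie at the level of the geometries? Counted from the complex of the two partners the barrier in electronic energy at B3LYP-D3(BJ)/def2-SVP in the gas phase is 9.9 kcal/mol higher than counted from the separated molecules. One caution: in a basis of this size each partner borrows the other's basis functions once the two are close, which lowers the complex and the transition state by a few kcal/mol against the separated molecules (basis-set superposition).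

Now hold the structures still and change only the method. What does each method return for the same saddle point? With the saddle point and the minima on both sides kept as optimised at B3LYP-D3(BJ)/def2-SVP, the barrier in electronic energy above the separated molecules in the gas phase comes to 16.7 kcal/mol at B3LYP-D3(BJ)/def2-SVP, 20.9 kcal/mol at B3LYP-D3(BJ)/def2-TZVP, 17.2 kcal/mol at M06-2X/6-311+G(d,p), 23.4 kcal/mol at ωB97X-D/def2-TZVP and 20.2 kcal/mol at ωB97M-V/def2-TZVP. Which shift belongs to which level, measured against the level of the geometries? First, set against B3LYP-D3(BJ)/def2-SVP, B3LYP-D3(BJ)/def2-TZVP//B3LYP-D3(BJ)/def2-SVP raises the barrier, counted from the separated molecules, by 4.2 kcal/mol, both in electronic energy in the gas phase. Next, set against B3LYP-D3(BJ)/def2-SVP, M06-2X/6-311+G(d,p)//B3LYP-D3(BJ)/def2-SVP moves the barrier, counted from the separated molecules, by 0.5 kcal/mol, which counts as about the same, both in electronic energy in the gas phase. Last, set against B3LYP-D3(BJ)/def2-SVP, ωB97X-D/def2-TZVP//B3LYP-D3(BJ)/def2-SVP raises the barrier, counted from the separated molecules, by 6.7 kcal/mol, both in electronic energy in the gas phase.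

Where does the step lead, once C2-C3 and C8-C4 stand in the product? The path ends at a reaction energy in electronic energy between the minima at the two ends of the path at B3LYP-D3(BJ)/def2-SVP in the gas phase that comes to -8.7 kcal/mol. The step closes with a reaction energy in electronic energy between the minima at the two ends of the path at ωB97M-V/def2-TZVP//B3LYP-D3(BJ)/def2-SVP in the gas phase that comes to -18.4 kcal/mol.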